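`C1CO[B:9]([CH2:1][CH:2]=[CH2:8])O1.CCC[CH:7]=[O:5]`

The bonds C8-C7, B9-O5 and C1-B9 are the ones to find in `C1CO[B:9]([CH2:1][CH:2]=[CH2:8])O1.CCC[CH:7]=[O:5]>>CCC[C@@H:7]([CH2:8][CH:2]=[CH2:1])[O:5][B:9]1OCCO1`. The step drawn here, read from left to right, is an allylboration of an aldehyde. Two molecules stand on the left. The first, `C1CO[B:9]([CH2:1][CH:2]=[CH2:8])O1`, is a cyclic boronic ester: B9 lies in a five-membered ring of two oxygens and two carbons, and its third substituent is an allyl group attached through the methylene carbon C1, with a double bond between C2 and the terminal methylene carbon C8. The second, `CCC[CH:7]=[O:5]`, is butanal, whose carbonyl carbon C7 bears a hydrogen and a propyl chain and whose carbonyl oxygen is O5. One molecule stands on the right, `CCC[C@@H:7]([CH2:8][CH:2]=[CH2:1])[O:5][B:9]1OCCO1`, a borate ester in which B9 carries three oxygens. Two bonds are new on the product side: C8-C7 joins the allyl terminus to the former carbonyl carbon, and B9-O5 joins boron to the former carbonyl oxygen. One bond is gone: C1-B9 breaks. C8-C2 drops to a single bond, C2-C1 rises to a double bond, and C1 is the terminal methylene carbon of the product. O5-C7 drops to a single bond. C7 bears four different substituents in the product, among them O5 and C8, and is drawn as a single configuration. Both reaction energies are differences between the separate, relaxed molecules of the two sides, product side less reactant side; everything here is at B3LYP-D3(BJ)/def2-SVP in the gas phase, the geometries and harmonic frequencies too; throughout this class two molecules become one. The correction of this step is +4.4 kcal/mol: its reaction energy is -43.5 kcal/mol in electronic energy and -39.1 kcal/mol with zero-point energy. Every vibration keeps some energy even at absolute zero, its zero-point energy; where two molecules join, part of their translation and rotation turns into new vibrations, which add to the product side's zero-point energy. Taking every class together, over 22,029 computed steps in which two molecules become one, none larger than 28 non-hydrogen atoms, the corrections have their median at +4.5 kcal/mol; +3.4 kcal/mol to +5.6 kcal/mol holds four in five; so a step of no known class is estimated by its electronic reaction energy plus 4.5 kcal/mol, with 1.1 kcal/mol as the margin. That margin comes from the classes counted, most of them cycloadditions, and holds less often outside them. Among 98 counted steps of this class the median correction is +4.0 kcal/mol; +3.3 kcal/mol to +4.6 kcal/mol holds four in five; this step lies inside that range. To estimate the reaction energy with zero-point energy of a further step of this class, add 4.0 kcal/mol to its electronic reaction energy and allow 0.7 kcal/mol, that range's farthest reach from its median; a margin here is on the correction alone, not on the reaction energy's own accuracy. This step by the coarser rule: -39.0 kcal/mol, against -39.1 kcal/mol from the calculation, a gap of 0.1 kcal/mol, inside that rule's margin of 1.1 kcal/mol. By the class's rule the estimate is -43.5 kcal/mol plus 4.0 kcal/mol, or -39.5 kcal/mol: a gap of 0.4 kcal/mol to the computed -39.1 kcal/mol, inside that rule's margin of 0.7 kcal/mol; here the coarser rule comes nearer.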